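`CC[S@@H+:8][Si-:2](c1cccnc1)c1cccnc1`

Si2-H8 has to be made and S8-H8 has to be broken in `CC[S@@H+:8][Si-:2](c1cccnc1)c1cccnc1>>CC[S:8][SiH:2](c1cccnc1)c1cccnc1`.

As drawn, from left to right, this step is a shift of a hydrogen from sulfur to silicon in the Lewis adduct of a silylene with a single thiol molecule, the second half of the insertion into the S-H bond, computed in the gas phase.

Read the left side atom by atom. S8 carries an ethyl group, the hydrogen H8 and Si2, three neighbours in all, and it bears a formal positive charge. Si2 carries two pyridine rings and S8, also three neighbours, and it bears a formal negative charge. Each ring holds six atoms, one of them a nitrogen, and one carbon stands between that nitrogen and the point of attachment.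

Now the right side. S8 carries the ethyl group and Si2, two neighbours. Si2 carries the two pyridine rings, S8 and the former H8, four neighbours. Neither atom bears a formal charge there. The ethyl group and both rings are drawn alike on the two sides of the arrow, and S8 and Si2 are joined on both sides. H8 is the one atom that changes its partner.

We follow H8 along the path from the reactant end to the product end. The setting, unless another is named: electronic energy, B3LYP-D3(BJ)/def2-SVP, the gas phase, with a barrier measured from the minimum at the reactant end of the path. By bond order is meant the Wiberg bond order in the IAO basis.

With H8 between S8 and Si2, what are the two distances and bond orders on the way up to the transition state? At 49% of the stretch of the path in which the bonds change, the electronic energy at B3LYP-D3(BJ)/def2-SVP in the gas phase is 13.3 kcal/mol above the minimum at the reactant end of the path, with Si2-H8 at 1.78 Å (bond order 0.36), S8-H8 at 1.49 Å (0.61).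

Where on the path does the transition state lie? The transition state lies at 61% of the stretch of the path in which the bonds change.

How high is that transition state? The calculation gives a 13.9 kcal/mol barrier in electronic energy above the minimum at the reactant end of the path at B3LYP-D3(BJ)/def2-SVP in the gas phase. Next to it stands a 16.5 kcal/mol barrier in electronic energy above the minimum at the reactant end of the path at ωB97M-V/def2-TZVP//B3LYP-D3(BJ)/def2-SVP in the gas phase.

Is this transition state early, central or late? Early or late is judged here by the bond orders: on average the two forming and breaking bonds have come 56% of their way at the transition state (early under 40%, late over 60%), which makes it central; the place on the way, in per cent of the stretch, is a second measure. The path has a single stage.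

And how do Si2-H8 and S8-H8 stand on the way down from the transition state? At 91% of the stretch of the path in which the bonds change, the electronic energy at B3LYP-D3(BJ)/def2-SVP in the gas phase is 9.1 kcal/mol above the minimum at the reactant end of the path, with Si2-H8 at 1.52 Å (bond order 0.81), S8-H8 at 1.96 Å (0.15).

The point at 91% of that stretch is not the path's end: its energy stands 55.1 kcal/mol above the minimum at the product end of the path. The step comes with a -46.0 kcal/mol reaction energy in electronic energy between the minima at the two ends of the path at B3LYP-D3(BJ)/def2-SVP in the gas phase.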